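`C[C:5]1=[CH:1][CH:3]=[CH:7]C1.C[C:6]#[C:9]C#N`

Start with the group on C5. In the reaction as drawn, `C[C:5]1=[CH:1][CH:3]=[CH:7]C1.C[C:6]#[C:9]C#N>>C[C@@:5]12C[C@@H:7]([CH:3]=[CH:1]1)[C:6](C)=[C:9]2C#N`, C5 carries a methyl group and is one end of the diene, which runs through C1 and C3 to C7. The other member has the diene `CO[C:5]1=[CH:1][CH:3]=[CH:7]C1`, with a methoxy group on the same carbon. The alkyne `C[C:6]#[C:9]C#N` is common to both: C9 carries the cyano group and C6 carries a methyl group. Two bonds form, C5-C9 and C7-C6. C1-C3 rises to a double bond, while C5-C1 and C3-C7 drop to single bonds. The changed group therefore sits directly on an atom that gains a bond, and C7 at the far end of the diene carries only hydrogen.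

From these structures the forecaster reasoned that the diene would supply the filled orbital. It reasoned that the cyano group would pull down the empty orbital of the alkyne. A methyl group was thought to be a weak donor. The forecaster reasoned that a methoxy group would be a much stronger donor because its oxygen lone pair would conjugate with the diene. That donation should raise the filled orbital and bring it nearer the empty one. The forecaster judged that any cost of the larger group on C5 would be small beside this electronic gain. It concluded that the methoxy member would have the lower barrier and put a figure on the gap.

Unless something else is named, barriers are counted from the separated molecules and given in electronic energy, in the gas phase, at ωB97M-V/def2-TZVP//B3LYP-D3(BJ)/def2-SVP. The blind forecast that the methoxy member would have the lower barrier holds: the barrier in electronic energy above the separated molecules at ωB97M-V/def2-TZVP//B3LYP-D3(BJ)/def2-SVP in the gas phase for the methyl member, 19.0 kcal/mol, is higher than that for the methoxy member, 16.6 kcal/mol. For the size of the gap, the blind forecast of 3.0 kcal/mol for the gap by which the methoxy member would lie below the other, both barriers taken in electronic energy above the separated molecules at ωB97M-V/def2-TZVP//B3LYP-D3(BJ)/def2-SVP in the gas phase, came out 0.6 kcal/mol too large, which counts as a hit. In the calculation, the barrier in electronic energy above the separated molecules at ωB97M-V/def2-TZVP//B3LYP-D3(BJ)/def2-SVP in the gas phase of the methoxy member lies 2.4 kcal/mol below that of the methyl member.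

Now the transition states themselves. By bond order is meant the Wiberg bond order in the IAO basis, by charge the IAO charge, at B3LYP-D3(BJ)/def2-SVP. How far has each new bond come? At the transition state of the methyl member, C5-C9 is less advanced than C7-C6, and at the transition state of the methoxy member, C7-C6 is further along than C5-C9. Along the path, the transition state is early in both members. Set side by side, the two members are about the same in the share of its change in bond order that C5-C9 has made, the share of its change in bond order that C7-C6 has made, the charge on C7 and the charge on C6, all at the transition state.

What about the two ends of the C5-C9 bond, where the changed group stands? At the carbon bearing the group, the charge on C5 at the transition state of the methoxy member, 0.25 e, is more positive than that at the transition state of the methyl member, 0.07 e. At the carbon bearing the cyano group, the charge on C9 at the transition state of the methyl member, -0.14 e, is more positive than that at the transition state of the methoxy member, -0.17 e.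

The step ends in the bicyclic products `CC1=C(C#N)[C@@]2(C)C=C[C@@H]1C2` and `CO[C@]12C=C[C@H](C1)C(C)=C2C#N`, and the reaction energy in electronic energy between the separate, relaxed molecules of the two sides at ωB97M-V/def2-TZVP//B3LYP-D3(BJ)/def2-SVP in the gas phase for the methoxy member, -35.0 kcal/mol, is higher than that for the methyl member, -38.3 kcal/mol. Finally, the barrier in electronic energy above the separated molecules at B3LYP-D3(BJ)/def2-SVP in the gas phase for the methoxy member, 9.7 kcal/mol, is lower than that for the methyl member, 11.3 kcal/mol.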